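`N[C:6](=O)[OH:7].N=[CH2:9]`

The ring to start from has four atoms at the saddle point, C6, C9, H9 and O7, in this reaction: `N[C:6](=O)[OH:7].N=[CH2:9]>>[H]/N=[CH:9]\[C:6](N)=O.[OH2:7]`. The bonds that change in this step: a carbon-carbon bond forms, a hydrogen-oxygen bond forms, a carbon-hydrogen bond breaks and a carbon-oxygen bond breaks; the members of its class, steps that start from two molecules, drawn from a public data set and recomputed here, share this pattern. The sorting looks at the changing bonds and at which of them share an atom, at nothing beyond in the molecules; the members hold up to 10 non-hydrogen atoms. Now the two molecules, for my own later reference. One is carbamic acid, `N[C:6](=O)[OH:7]`: its carbon C6 carries an amino group, a doubly bonded oxygen and the hydroxyl oxygen O7, and O7 bears one hydrogen. The partner is methanimine, `[CH2:9]=N`: C9 carries two hydrogens, one of them H9, and a double bond to a nitrogen that bears one hydrogen. C6-C9 is the new bond between the two molecules. C9-H9 breaks and O7-H9 forms, which puts H9 on O7. C6-O7 breaks, which takes O7 off C6. New on the product side are a carbon-carbon link and a water molecule: in `[H]/N=[CH:9]\[C:6](N)=O`, C9 bears C6, one hydrogen and the double bond to nitrogen, and C6 bears C9, the amino group and the doubly bonded oxygen; O7 is the oxygen of water, `O`, holding the former H9 and its own hydrogen. The two barriers told here count from the separated molecules; in this class two molecules meet at the saddle point; all at B3LYP-D3(BJ)/def2-SVP in the gas phase, the geometries and harmonic frequencies too. The zero-point energy is the vibrational energy left at absolute zero; the saddle point's share less the starting point's is added to the electronic barrier. -2.8 kcal/mol: that is the correction of this step, whose barrier is 75.5 kcal/mol in electronic energy and 72.7 kcal/mol with zero-point energy. 71 of this class's steps give a median correction of -3.0 kcal/mol; their middle four fifths span -4.0 kcal/mol to -2.1 kcal/mol; the step told here lies inside that range. With 3.0 kcal/mol taken off, the electronic barrier met the barrier with zero-point energy within 1.0 kcal/mol in at least four of five counted steps; the same serves for a further step of the class. For this step the median correction gives 72.5 kcal/mol, the computed barrier 72.7 kcal/mol: a gap of 0.2 kcal/mol, inside the margin.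

How often such an estimate holds was counted on some computed cases of the class; for further cases it may hold less often.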